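`[CH:8]#[N+:4][NH-:2].CCO[CH:6]=[C:9](C)C`

Two bonds form in this step, C8-C6 and N2-C9, and you can read them straight off the reaction as drawn: `[CH:8]#[N+:4][NH-:2].CCO[CH:6]=[C:9](C)C>>CCO[C@@H:6]1[CH:8]=[N:4][NH:2][C:9]1(C)C`. Is anything lost outright? Look again: C6-C9 drops to a single bond, and C8-N4, drawn triple on the left, is drawn double on the right.

Now walk through the partners. In `[CH:8]#[N+:4][NH-:2]`, C8 carries one hydrogen and is joined to N4, which bears a formal positive charge; N4 is joined to N2, which carries a hydrogen and a formal negative charge. In `CCO[CH:6]=[C:9](C)C`, C6 carries the ethoxy group and one hydrogen, and C9 carries two methyl groups. What do you get on the right? In `CCO[C@@H:6]1[CH:8]=[N:4][NH:2][C:9]1(C)C`, the carbon with the ethoxy group is bonded to C8, and the carbon with the two methyl groups is bonded to N2, so C6, C8, N4, N2 and C9 make up a five-membered ring, and the formal charges are gone. The step drawn here, read from left to right, is a 1,3-dipolar cycloaddition of a nitrile imine to an alkene.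

Where do the structures come from? The saddle point and the minima on both sides were optimised at B3LYP-D3(BJ)/def2-SVP, and every other level you meet today is a single point on those geometries. At that saddle point the reacting atoms form a ring of five atoms. So you have three questions to keep in mind. How high is the barrier at the level of the geometries? What does each other level give for it? And how far apart do those numbers lie?

Let me fix the convention before any energy. Here the level is B3LYP-D3(BJ)/def2-SVP in the gas phase, energies are told in electronic energy and a barrier is measured from the separated molecules, save where something else is named. For this step the calculation gives a barrier of 8.6 kcal/mol at B3LYP-D3(BJ)/def2-SVP in the gas phase, in electronic energy, above the separated molecules.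

Now for the other levels, one at a time. The next one brings a barrier of 10.6 kcal/mol at PBE0-D3(BJ)/def2-TZVP//B3LYP-D3(BJ)/def2-SVP in the gas phase, in electronic energy, above the separated molecules. Change the level again and you read a barrier of 12.2 kcal/mol at ωB97X-D/6-311+G(d,p)//B3LYP-D3(BJ)/def2-SVP in the gas phase, in electronic energy, above the separated molecules. Keep that name for the method, take the other basis set, and you have a barrier of 14.7 kcal/mol at ωB97X-D/def2-TZVP//B3LYP-D3(BJ)/def2-SVP in the gas phase, in electronic energy, above the separated molecules.

What about the two ends of the path? The geometries' own level has a reaction energy of -59.3 kcal/mol at B3LYP-D3(BJ)/def2-SVP in the gas phase, in electronic energy, between the separate, relaxed molecules of the two sides. Beside it stands a reaction energy of -63.4 kcal/mol at PBE0-D3(BJ)/def2-TZVP//B3LYP-D3(BJ)/def2-SVP in the gas phase, in electronic energy, between the separate, relaxed molecules of the two sides. The third level gives a reaction energy of -66.0 kcal/mol at ωB97X-D/6-311+G(d,p)//B3LYP-D3(BJ)/def2-SVP in the gas phase, in electronic energy, between the separate, relaxed molecules of the two sides. The fourth gives a reaction energy of -62.8 kcal/mol at ωB97X-D/def2-TZVP//B3LYP-D3(BJ)/def2-SVP in the gas phase, in electronic energy, between the separate, relaxed molecules of the two sides.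

Back to the barriers, then, and you can now set each one against the geometries' own level, in the same order. From B3LYP-D3(BJ)/def2-SVP to PBE0-D3(BJ)/def2-TZVP//B3LYP-D3(BJ)/def2-SVP the barrier, counted from the separated molecules, rises by 2.0 kcal/mol; both barriers are in electronic energy in the gas phase. What of the next pair? From B3LYP-D3(BJ)/def2-SVP to ωB97X-D/6-311+G(d,p)//B3LYP-D3(BJ)/def2-SVP the barrier, counted from the separated molecules, rises by 3.6 kcal/mol; both barriers are in electronic energy in the gas phase. And the last pair? From B3LYP-D3(BJ)/def2-SVP to ωB97X-D/def2-TZVP//B3LYP-D3(BJ)/def2-SVP the barrier, counted from the separated molecules, rises by 6.1 kcal/mol; both barriers are in electronic energy in the gas phase.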